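Which bonds have to be made and broken in this step, `CCC(=O)[N-:4][N+:8](C)=[CH2:6].COC[C:3]#[CH:5]>>CCC(=O)[N:4]1[N:8](C)[CH2:6][CH:5]=[C:3]1COC`?

The step drawn here, read from left to right, is a 1,3-dipolar cycloaddition of an azomethine imine to an alkyne.

Two new bonds are needed. C6-C5 joins the methylene carbon to the terminal alkyne carbon, and N4-C3 joins the anionic nitrogen to the internal alkyne carbon. No pair of atoms loses its link altogether, so nothing is drawn as breaking. Two multiple bonds change instead: C6-N8 drops to a single bond, and C5-C3, a triple bond on the left, is a double bond on the right.

What are the two molecules on the left? The first, `[CH2:6]=[N+:8](C)[N-:4]C(=O)CC`, is neutral overall but carries formal charges: minus on N4, plus on N8. The second, `C#CCOC`, is a terminal alkyne and carries no formal charge.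

What sits at the reacting atoms? N4 bears a propanoyl group, and N8 bears a methyl group. C6 has two hydrogens, C5 has one, and C3 bears a methoxymethyl group.

What stands on the right? There is one molecule, `CCC(=O)[N:4]1[C:3](COC)=[CH:5][CH2:6][N:8]1C`, with no formal charge on any atom. Its five-membered ring runs N4, N8, C6, C5, C3 and back to N4.

The class is one in which two molecules become one; each reaction energy is the difference between the separate, relaxed molecules of the two sides: what the product side has, less what the reactant side has; everything here is at B3LYP-D3(BJ)/def2-SVP in the gas phase, the geometries and harmonic frequencies too; each species counts as an ideal gas at 1 atm, 298.15 K.

A correction of +18.1 kcal/mol leads from this step's reaction energy of -67.0 kcal/mol in electronic energy to -48.9 kcal/mol in free energy.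

The entropy term alone comes to +14.9 kcal/mol: the product is one molecule where two moved and turned freely, and that motion is now vibration; the rest of the correction, +3.2 kcal/mol, is zero-point energy and thermal enthalpy.

Across all classes, over 22,021 computed steps in which two molecules become one (none larger than 28 non-hydrogen atoms), +18.1 kcal/mol is the median correction, and from +16.1 kcal/mol to +19.7 kcal/mol lie four in five; a step of an unknown class can go by this: add 18.1 kcal/mol to its electronic reaction energy, give or take 2.0 kcal/mol. That margin comes from the classes counted, most of them cycloadditions, and does not hold for every class: many steps that join two molecules add only about 15 kcal/mol.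

Narrowed to this class (137 counted steps) the median correction is +18.1 kcal/mol and four in five fall between +16.6 kcal/mol and +19.4 kcal/mol; the step told here stands inside that range.

On a further step of the class the estimate of the reaction energy in free energy is its electronic reaction energy plus 18.1 kcal/mol, give or take 1.5 kcal/mol, as far as that range reaches from the median; such a margin covers the correction alone and says nothing of how accurate either reaction energy is.

On this step the rule by the count of molecules gives -48.9 kcal/mol, which is the computed value to the tenth.

With the class's median, -67.0 kcal/mol plus 18.1 kcal/mol, the estimate for this step, -48.9 kcal/mol, meets the computed value to the tenth; of the two rules neither lands nearer.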